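Bonds to make and break in `C[CH:1]([OH:4])[NH:7][CH:6]=O>>[H]/[N:7]=[CH:1]\C.O=[CH:6][OH:4]`: C6-O4 forms, N7-C6 and C1-O4 break, and C1-N7 rises to a double bond. A class here gathers steps in which the same bonds change; in this step a carbon-oxygen bond forms, a carbon-nitrogen bond breaks, a carbon-oxygen bond breaks and a carbon-nitrogen single bond becomes a double bond; its fellow members are steps that start from one molecule, from two public data sets, recomputed here. The class takes in which changing bonds share an atom and leaves out all else in a structure; in size the members go up to 10 non-hydrogen atoms. Note to self, read the reactant carefully, atom by atom. It is a single open-chain molecule, a formamide with a substituent on its nitrogen, and neutral as drawn, like both products. C1 is the substituent's carbon: it bears a methyl group, one hydrogen, the hydroxyl oxygen O4 and N7, so this one carbon carries both an oxygen and a nitrogen. N7 stands between C1 and C6 and bears one hydrogen. C6 is the formyl carbon, with one hydrogen and a doubly bonded oxygen that has no label. O4 bears one hydrogen and lies three bonds from C6, along the chain through C1 and N7. Worth remembering: each of the four labelled atoms stands in exactly two of the changing bonds. At the saddle point the four reacting atoms form a ring. The products are two molecules: an imine, where N7 bears one hydrogen and a double bond to C1, and formic acid, where C6 now bears the hydroxyl oxygen O4 alongside its doubly bonded oxygen and its hydrogen. The two barriers told here count from the minimum at the reactant end of the path; in this class one molecule passes through the saddle point; all at B3LYP-D3(BJ)/def2-SVP, geometries and harmonic frequencies too, as an ideal gas at 298.15 K and 1 atm. To reach a free energy of activation the electronic barrier is corrected for zero-point energy, for thermal enthalpy and, through minus the temperature times its change, for entropy. In free energy the barrier of this step reads 58.3 kcal/mol, in electronic energy 59.8 kcal/mol: they differ by the correction, -1.5 kcal/mol. 134 steps of the class are counted: their median correction is -2.9 kcal/mol, and four of five run from -4.4 kcal/mol to -1.5 kcal/mol; this step's correction lies at the upper end of that range. With only the electronic barrier of a further step in hand: take off 2.9 kcal/mol, keep 1.5 kcal/mol as margin; at least four of five counted steps lay inside. 59.8 kcal/mol less 2.9 kcal/mol leaves 56.9 kcal/mol; computed: 58.3 kcal/mol; the gap, 1.4 kcal/mol, lies inside the margin.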